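`O=[C:7]([CH:4]=[N+:5]=[N-:3])[CH2:2]C1OCCO1`

One bond has to form: C2-C4. Two bonds have to break: C2-C7 and C4-N5. I start from the drawn reactant, `O=[C:7]([CH:4]=[N+:5]=[N-:3])[CH2:2]C1OCCO1`. C7 is the carbonyl carbon. C4 stands next to it and carries the two-nitrogen chain, N5 then N3. C2 is a methylene carbon on C7, and it also carries a five-membered ring with two oxygen atoms. That ring appears on neither list of changes, and I leave it alone.

Now I commit to the bookkeeping. C2 changes partners, from C7 to C4. C4 loses N5. C7-C4 rises to a double bond. N5-N3 becomes a triple bond. The two products are `N#N` and `O=C=CCC1OCCO1`.

The saddle point and the minima on both sides were optimised at B3LYP-D3(BJ)/def2-SVP, in the gas phase. M06-2X/def2-TZVP and PBE0-D3(BJ)/def2-SVP are single points on those structures. Two things are open. How high is the barrier of this step at each level? How far apart do the levels put it?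

I fix the convention now: barriers are counted from the reactant at its lowest located minimum; unless something else is named they are given in electronic energy, in the gas phase, at B3LYP-D3(BJ)/def2-SVP.

I take the shifts one level at a time. In electronic energy in the gas phase, the change from B3LYP-D3(BJ)/def2-SVP to M06-2X/def2-TZVP//B3LYP-D3(BJ)/def2-SVP lowers the barrier, counted from the reactant at its lowest located minimum, by 7.6 kcal/mol. Now the second single-point level. In electronic energy in the gas phase, the change from B3LYP-D3(BJ)/def2-SVP to PBE0-D3(BJ)/def2-SVP//B3LYP-D3(BJ)/def2-SVP raises the barrier, counted from the reactant at its lowest located minimum, by 4.7 kcal/mol.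

Next I write down the barriers themselves, in the same order, opening with the geometry's own level. I start from a 44.4 kcal/mol barrier in electronic energy above the reactant at its lowest located minimum at B3LYP-D3(BJ)/def2-SVP in the gas phase. Beside it I put a 36.8 kcal/mol barrier in electronic energy above the reactant at its lowest located minimum at M06-2X/def2-TZVP//B3LYP-D3(BJ)/def2-SVP in the gas phase. Then comes a 49.1 kcal/mol barrier in electronic energy above the reactant at its lowest located minimum at PBE0-D3(BJ)/def2-SVP//B3LYP-D3(BJ)/def2-SVP in the gas phase.

One question remains: where do the products end up relative to the reactant at each level? I start from a reaction energy in electronic energy between the separate, relaxed molecules of the two sides at B3LYP-D3(BJ)/def2-SVP in the gas phase that comes to -23.7 kcal/mol. Beside it I put a reaction energy in electronic energy between the separate, relaxed molecules of the two sides at M06-2X/def2-TZVP//B3LYP-D3(BJ)/def2-SVP in the gas phase that comes to -33.8 kcal/mol. Then comes a reaction energy in electronic energy between the separate, relaxed molecules of the two sides at PBE0-D3(BJ)/def2-SVP//B3LYP-D3(BJ)/def2-SVP in the gas phase that comes to -20.7 kcal/mol.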